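`C[C:6](=O)[O:4]/[C:1](C)=[N:7]/c1ccc(Cl)cc1>>C[C:6](=O)[N:7](c1ccc(Cl)cc1)[C:1](C)=[O:4]`

`COC/[N:7]=[C:1](\C)[O:4][C:6](C)=O>>COC[N:7]([C:1](C)=[O:4])[C:6](C)=O`

Taken from left to right as drawn, the one reaction is a Mumm rearrangement and so is the other.

The single change between the two structures is the group on N7: a 4-chlorophenyl group in the 4-chlorophenyl member, a methoxymethyl group in the methoxymethyl member. On the left-hand side of each reaction, O4 links two carbons: C1, which carries a methyl group and a double bond to N7, and C6, the carbonyl carbon of an acetyl group. On the right-hand side, N7 carries three groups: the varied group and two acetyl groups, whose carbonyl carbons are C1 and C6, with O4 now the carbonyl oxygen on C1. The right-hand side has the N7-C6 bond, which is absent on the left-hand side, and O4-C6 is lost. C1-O4 rises to a double bond, and C1-N7 drops to a single bond. N7 is itself one of the atoms whose bonds change, and the varied group stands directly on it on both sides. In the 4-chlorophenyl member a ring carbon is bonded to N7, and the chlorine stands on the opposite ring carbon. In the methoxymethyl member a methylene carbon is bonded to N7, and the ether oxygen is attached to that methylene carbon, one atom removed from N7.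

One definition serves both members: right-hand side less left-hand side, taken between the reactant and the product, each at its lowest located minimum; only the medium changes; the reaction energies stay electronic and at B3LYP-D3(BJ)/def2-SVP; reaction energies are ranked with their signs, the more negative being the lower, and not ranked at 1.0 kcal/mol or less apart; the structures of reactants and products were optimised once, in the gas phase, and both media use them.

In the gas phase, -14.0 kcal/mol is computed as the reaction energy of the 4-chlorophenyl member, -20.4 kcal/mol as that of the methoxymethyl member; the two differ by 6.4 kcal/mol, with the methoxymethyl member the lower.

In a conductor-like polarizable continuum model of toluene the 4-chlorophenyl member shows a reaction energy of -14.7 kcal/mol, the methoxymethyl member one of -20.5 kcal/mol; the two differ by 5.8 kcal/mol, with the methoxymethyl member the lower.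

The difference, the methoxymethyl member's reaction energy less the 4-chlorophenyl member's, is itself a reaction energy: that of a formal exchange, the methoxymethyl member's reaction run forwards and the 4-chlorophenyl member's run backwards.

As the medium changes, the 4-chlorophenyl member's reaction energy shifts by -0.7 kcal/mol, the methoxymethyl member's by -0.1 kcal/mol; the difference reads -6.4 kcal/mol in the gas phase and -5.8 kcal/mol in the conductor-like model of toluene and so changes by 0.6 kcal/mol.

The count for this class covers 136 pairs built from 109 reactions: 0.3 kcal/mol is the median size of a difference's change, 0.5 kcal/mol that of a reaction energy's shift; in eight pairs out of ten the change is 0.6 kcal/mol or less; for the 96 pairs that can be ranked in the gas phase, the ranking in the conductor-like model of toluene is the same in 93, reversed in none and too close to call in 3; this pair is part of that count.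

Looking ahead to the next pair of this class, take the difference as it stands in the gas phase and use that value in the conductor-like model of toluene: eight pairs out of ten stay within 0.6 kcal/mol; in 93 of the 96 ranked pairs the lower member stays the same; the 0.3 kcal/mol of a difference compares with 0.5 kcal/mol for a reaction energy on its own: larger, though not double; agreement between the two settings is counted; the accuracy of the continuum model is a separate matter.

This pair: a change of 0.6 kcal/mol in the difference, within the 0.6 kcal/mol that covers eight pairs in ten; and the methoxymethyl member keeps the lower reaction energy from the gas phase to the conductor-like model of toluene.

How often such an estimate holds was counted on some computed cases of the class; for further cases it may hold less often.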